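In the alkyne `[CH:2]#[C:3]C(C)(C)C(F)(F)F`, C2 is the terminal carbon and carries one hydrogen, while C3 is joined to a quaternary carbon bearing two methyl groups and a trifluoromethyl group. The borane `C[BH:8]C` has two methyl groups on B8, and H8 is the hydrogen that it offers. The step as drawn is `CC(C)(C(F)(F)F)[C:3]#[CH:2].C[BH:8]C>>CC(C)(C(F)(F)F)/[CH:3]=[CH:2]/[B:8](C)C`. Two bonds form, C2-B8 and C3-H8, and one breaks, B8-H8. In the drawn product, B8 sits on C2 and the former H8 on C3, and these two carbons are joined by a double bond. As drawn, from left to right, this step is a hydroboration of an alkyne by a free monomeric borane, boron and hydrogen adding to one side over four centres.

From these structures the forecaster reasoned that B8 would engage the pi system of the alkyne at C2. It expected positive charge to build at C3 as the new bond to boron developed. The forecaster expected C2-B8 to change before B8-H8. It reasoned that the hydrogen would stay largely on boron at the transition state. The forecaster thought the trifluoromethyl group would destabilise that charge and raise the barrier somewhat. The forecaster argued that contact between boron and the pi system would already stabilise the complex. The forecaster reasoned that the transition state would be early because the complex would already resemble it, and that forming two strong sigma bonds would pull it toward the reactants. The forecaster expected one continuous stage with no intermediate.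

What follows is electronic energy at B3LYP-D3(BJ)/def2-SVP in the gas phase wherever nothing else is named, with each barrier counted from the complex of the two partners. The bond orders are of Wiberg's kind, in the IAO basis.

Consider C2-B8 and the two bonds to H8 on the way up: at 25% of the stretch of the path in which the bonds change the electronic energy at B3LYP-D3(BJ)/def2-SVP in the gas phase is 5.0 kcal/mol above the complex of the two partners, with C2-B8 at 1.88 Å (bond order 0.43), C3-H8 at 2.05 Å (0.05), B8-H8 at 1.23 Å (0.85). Where does the transition state lie? The transition state comes at 30% of the stretch of the path in which the bonds change. The blind forecast that the transition state would be early holds: the three forming and breaking bonds have made 26% of their change in bond order at the transition state, on average: by that measure (under 40% early, over 60% late) it is early; where it lies on the way, in per cent of the stretch, is another measure.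

For the height of that saddle point, the calculation gives a barrier of 5.6 kcal/mol in electronic energy above the complex of the two partners at ωB97M-V/def2-TZVP//B3LYP-D3(BJ)/def2-SVP in the gas phase, beside a barrier of 5.1 kcal/mol in electronic energy above the complex of the two partners at B3LYP-D3(BJ)/def2-SVP in the gas phase. The blind forecast of 10.0 kcal/mol for the barrier in electronic energy above the complex of the two partners at B3LYP-D3(BJ)/def2-SVP in the gas phase was 4.9 kcal/mol too high.

Do the bonds change together or one after the other? C2-B8 reaches half of its change at 32% of the stretch of the path in which the bonds change, B8-H8 reaches half of its change at 42% of that stretch, and C3-H8 reaches half of its change at 44% of that stretch. C2-B8 is further along than B8-H8 at the transition state. On the sequence of these two bonds, the blind forecast that C2-B8 would change before B8-H8 along the path has the numbers leaning in its favour: they put C2-B8 ahead, though not by enough on every measure for a firm call. For the form of the path as a whole, the forecast that the path would run in one stage holds: along the path the bonds change in one stage.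

Turning to H8 and the bond C3-H8, at 50% of the stretch of the path in which the bonds change the electronic energy at B3LYP-D3(BJ)/def2-SVP in the gas phase is 8.2 kcal/mol below the complex of the two partners, with C2-B8 at 1.60 Å (bond order 0.86), C3-H8 at 1.20 Å (0.62), B8-H8 at 1.47 Å (0.28). At 50% of that stretch the path is not yet at its end: the energy there lies 42.6 kcal/mol above the minimum at the product end of the path. The step has a -50.8 kcal/mol reaction energy in electronic energy between the minima at the two ends of the path at B3LYP-D3(BJ)/def2-SVP in the gas phase.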